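`CCC[CH2:8][OH:7].C[N:9]=[CH2:5]>>CCC[CH:8]=[O:7].C[NH:9][CH3:5]`

`Fc1cc(F)cc([CH2:8][OH:7])c1.C[N:9]=[CH2:5]>>Fc1cc(F)cc([CH:8]=[O:7])c1.C[NH:9][CH3:5]`

Each of the two reactions drawn here, read from left to right, is an uncatalysed transfer of two hydrogens from an alcohol to an imine.

The single change between the two structures is the group on C8: a straight propyl chain in the propyl member, a 3,5-difluorophenyl ring in the 3,5-difluorophenyl member. Note to self: C8 is itself a reacting atom, so the varied group sits directly on a carbon that loses a bond. The two fluorines stand further off, each separated from the ring's attachment carbon by one ring carbon.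

Each alcohol has the same working end: C8 holds O7, H8 and a second hydrogen that stays put, and O7 bears H7. The other reactant is the same imine in both members, with C5 as a methylene end double-bonded to N9 and a methyl group on N9.

Two bonds form, H8-C5 and H7-N9. Two break, H8-C8 and O7-H7. C8-O7 rises to a double bond, and C5-N9 drops to a single bond.

The propyl member gives butanal, and the 3,5-difluorophenyl member gives the aldehyde with that ring on C8. Both give dimethylamine, with the former H7 on N9 and C5 now a methyl group.

The barriers are given in electronic energy, in the gas phase; the zero of both barriers is the separated molecules; one set of geometries, from B3LYP-D3(BJ)/def2-SVP, serves both levels; which barrier is the lower is said only for gaps over 1.0 kcal/mol.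

The propyl member's barrier stands at 18.2 kcal/mol and the 3,5-difluorophenyl member's at 15.4 kcal/mol at B3LYP-D3(BJ)/def2-SVP: the 3,5-difluorophenyl member has the lower barrier, by 2.8 kcal/mol.

The propyl member comes to a barrier of 28.3 kcal/mol at ωB97M-V/def2-TZVP, the 3,5-difluorophenyl member to one of 26.2 kcal/mol; the 3,5-difluorophenyl member's is the lower by 2.1 kcal/mol.

Between B3LYP-D3(BJ)/def2-SVP and ωB97M-V/def2-TZVP the two barriers move by +10.1 kcal/mol (the propyl member) and +10.8 kcal/mol (the 3,5-difluorophenyl member); the 3,5-difluorophenyl member's barrier less the propyl member's makes a gap of -2.8 kcal/mol before the change and of -2.1 kcal/mol after, a move of 0.7 kcal/mol.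

Among 166 counted pairs that 154 reactions of the class form, a single barrier moves by a median of 10.8 kcal/mol, the gap of a pair by a median of 0.4 kcal/mol, signs left aside; eight of ten gaps stay within 0.7 kcal/mol; 95 of the pairs have a gap that is called at B3LYP-D3(BJ)/def2-SVP: at ωB97M-V/def2-TZVP the order is kept in 77 of these, turned round in none and too close to call in 18; the count takes in this pair too.

For a further pair of this class, the gap at B3LYP-D3(BJ)/def2-SVP stands for the gap at ωB97M-V/def2-TZVP, give or take 0.7 kcal/mol in eight cases of ten; a barrier by itself moves by 10.8 kcal/mol in the median, at least twice as far as a gap (0.4 kcal/mol); these numbers leave aside how near either level comes to the truth.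

With 0.7 kcal/mol, the move of this pair's gap lies within the allowance of 0.7 kcal/mol; and the order stands: the lower barrier is the 3,5-difluorophenyl member's at B3LYP-D3(BJ)/def2-SVP and at ωB97M-V/def2-TZVP.

How often such an estimate holds was counted on some computed cases of the class; for further cases it may hold less often.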